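The task is to follow the step `c1ccc(C[C@@H:5]2[CH:2]=[N:7][CH2:1]2)cc1>>c1ccc(C/[CH:5]=[CH:2]/[N:7]=[CH2:1])cc1` along its path, from the structures as drawn to the barrier and the reaction energy. The reactant is a four-membered ring of three carbons and one nitrogen. C5 carries a benzyl group and one hydrogen. On one side C5 is bonded to C2, a ring carbon with one hydrogen and a double bond to N7; on the other side it is bonded to C1, a methylene carbon with a single bond to N7. The nitrogen N7 has the two carbon neighbours C2 and C1 and carries no hydrogen. The benzyl group stays on C5 in the product, and its phenyl ring is outside the list of bonds that change. In the product the four atoms form an open chain, with C5 joined to C2, C2 to N7 and N7 to C1. Read from the drawn structures, C5-C1 breaks, C5-C2 rises to a double bond, C2-N7 drops to a single bond and N7-C1 rises to a double bond. As drawn, from left to right, this step is a four-electron ring opening of a 1-azetine.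

Left open by the drawings are the height of the climb, the place of the transition state on the path and the course of C5-C1. For the energies, energies are given in electronic energy at B3LYP-D3(BJ)/def2-SVP in the gas phase, unless something else is named, and a barrier is counted from the minimum at the reactant end of the path. For the bonds, the bond orders are of Wiberg's kind, in the IAO basis. The bond to look at along the path is C5-C1. In the calculation, at 2% of the stretch of the path in which the bonds change the electronic energy at B3LYP-D3(BJ)/def2-SVP in the gas phase is 16.1 kcal/mol above the minimum at the reactant end of the path, with C5-C1 at 1.74 Å (bond order 0.93).

Where does the transition state lie? The transition state comes at 44% of the stretch of the path in which the bonds change. How far have the bond changes come at that saddle point? Judged by how far the bond changes have come, the transition state is central. How high is the saddle point? The calculation gives a barrier in electronic energy above the minimum at the reactant end of the path at B3LYP-D3(BJ)/def2-SVP in the gas phase that comes to 33.3 kcal/mol. Beside it stands a barrier in electronic energy above the minimum at the reactant end of the path at ωB97M-V/def2-TZVP//B3LYP-D3(BJ)/def2-SVP in the gas phase that comes to 36.5 kcal/mol. How many stages does the path have? The path has a single stage. At what point of the stretch is the change of C5-C1 at its midpoint? C5-C1 reaches half of its change at 48% of the stretch of the path in which the bonds change.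

The bond to look at is then C5-C1 once more. Next, at 97% of the stretch of the path in which the bonds change the electronic energy at B3LYP-D3(BJ)/def2-SVP in the gas phase is 12.1 kcal/mol above the minimum at the reactant end of the path, with C5-C1 at 2.51 Å (bond order 0.13). Here, the point at 97% of that stretch is not the path's end: its energy stands 19.0 kcal/mol above the minimum at the product end of the path. The step has a reaction energy of -6.9 kcal/mol in electronic energy between the minima at the two ends of the path at B3LYP-D3(BJ)/def2-SVP in the gas phase.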